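A: On seeing the structures, the forecaster thought of a fragmentation in which the carboxyl group would leave as formic acid. The reactant is `[H]/N=[CH:6]/[CH2:4][C:7](=O)O`, and the products are `N=[C:6]=[CH2:4]` and `O=[CH:7]O`.

B: Which bonds change between the pictures?

A: C7-H6 forms. C6-H6 breaks, and C4-C7 breaks. The reacting atoms are H6, C6, C4 and C7, so the ring at the saddle point has four members.

B: What did the forecaster make of that ring?

A: The forecaster reasoned that a hydrogen bridging two carbons one atom apart would be an awkward arrangement. It thought that no roomier cyclic arrangement would be available for this hydrogen. The forecaster held that the nitrogen would help somewhat, and it thought the carboxyl carbon should accept the hydrogen reasonably. Even so, a high barrier was expected, of the kind it associated with four-centre hydrogen shifts coupled to carbon-carbon cleavage.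

B: And the geometry?

A: The forecaster pictured the bond from the methylene carbon to the carboxyl carbon as stretched beyond a single bond, though it should not yet be gone. The hydrogen was expected to sit about evenly between its old and new carbon. The forecaster judged both events to be about equally incomplete, so it expected a central transition state.

B: Now the saddle point itself. What distances does it have?

A: The calculation gives lengths of 1.26 Å for C7-H6 and 1.86 Å for C6-H6 and 1.60 Å for C4-C7 at the transition state.

B: Before bond orders, say what they are.

A: In what comes next, the bond orders are of Wiberg's kind, in the IAO basis and the charges are IAO charges, at B3LYP-D3(BJ)/def2-SVP on the data set's geometries. For the hydrogen, the calculation gives C7-H6 with a bond order of 0.64 at the transition state and C6-H6 with a bond order of 0.17. For the carbon skeleton it gives C4-C7 with a bond order of 0.81 and C4-C6 with a bond order of 1.10.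

B: How far has each bond come?

A: On the two bonds to H6: C7-H6 has made 72% of its change in bond order, and C6-H6 has made 81% of its change in bond order. On the carbon-carbon bond: C4-C7 has made 15% of its change in bond order. Comparing that bond with the breaking bond to hydrogen, at the transition state, C6-H6 is further along than C4-C7. So the hydrogen transfer runs ahead of the carbon-carbon cleavage, against the forecaster's guess that the two would be about equally incomplete.

B: And averaged?

A: By the calculation, the three forming and breaking bonds have made 56% of their change in bond order on average at the transition state, with a synchronicity of 0.63 at the transition state.

B: Then the energies. What is the convention?

A: Here energies are given in electronic energy at B3LYP-D3/TZVP in the gas phase, unless something else is named, and a barrier is counted from the reactant as the data set optimised it on its own. The energies are the RGD1 data set's own, at B3LYP-D3/TZVP; the set assigned the saddle point to this reaction with a trained classifier and reports no path followed from it at a DFT level; bond orders and charges are ours, at B3LYP-D3(BJ)/def2-SVP on the data set's geometries. The calculation gives a barrier of 86.7 kcal/mol in electronic energy at B3LYP-D3/TZVP in the gas phase (above the reactant as the data set optimised it on its own).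

B: What of the two sides?

A: The calculation gives a reaction energy of 32.4 kcal/mol in electronic energy at B3LYP-D3/TZVP in the gas phase (between the molecules of the two sides, each as the data set optimised it on its own). For the way back it gives a 54.3 kcal/mol reverse barrier in electronic energy at B3LYP-D3/TZVP in the gas phase (above the separate products, each as the data set optimised it on its own).

B: Now guess by guess. The height?

A: On the barrier, the blind forecast of 70.0 kcal/mol for the barrier in electronic energy at B3LYP-D3/TZVP in the gas phase (above the reactant as the data set optimised it on its own) came out 16.7 kcal/mol too low.

B: The breaking bond to hydrogen?

A: On that distance, the blind forecast of 1.45 Å for C6-H6 at the transition state came out 0.41 Å too short.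

B: The carbon-carbon bond?

A: There, the forecast of 2.15 Å for C4-C7 came out 0.55 Å too long.

B: And where the saddle point lies?

A: On its position, the blind forecast that the transition state would be central holds: this is a central transition state.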